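Student: How close can one get to the transition state of this ring closure from the drawn structures alone, and where does such a reading land?

Tutor: Begin with what the forecaster could see. It had the reactant `O[C:1](/N=N\C=[CH2:9])=[O:2]` and the product `O[C:1]1([OH:2])N=NC=[CH:9]1`, the bonds that change, the level and the medium. It had no number from the calculation. From the drawings anyone can read the following. The vinyl end C9 and the acid carbon C1 stand at the two ends of a chain that runs across the azo group. C1-C9 forms, and a ring of five atoms with both nitrogens in it is drawn in the product. O2-H9 forms while C9-H9 breaks, so the hydrogen moves from the vinyl carbon to the former carbonyl oxygen. C1-O2 drops to a single bond, and C1 ends up carrying two hydroxyl groups.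

Now the reasoning. The forecaster pictured the ring closure and the hydrogen migration as coupled in one motion through a tight array of C1, C9, H9 and O2. It reasoned that hydrogen shifts through such small cyclic arrays are badly aligned, and that the carbonyl oxygen would be forced out of conjugation with the azo unit. The forecaster concluded that the barrier should lie above those of ordinary pericyclic closures. For the carbon-carbon contact it expected a bond substantially made but incomplete, since the hydrogen would have to be delivered while C9 kept some vinylic character. The forecaster thought the hydrogen transfer would be further on than the ring closure, because the oxygen should accept the hydrogen readily. It guessed an oxygen-hydrogen distance still stretched beyond a finished bond. With one bond partly made and the other further on, the forecaster judged that the saddle point would sit midway along the path.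

Then the calculation, starting with geometry. At the saddle point the reacting atoms form a ring of four atoms, and the optimised structure has C1-C9 measuring 2.49 Å at the transition state. The same contact ends as C1-C9 measuring 1.51 Å at the product end of the path. On this distance, the blind forecast of 2.05 Å for C1-C9 at the transition state came out 0.44 Å too short. The hydrogen is the next thing to look at: the saddle point shows O2-H9 measuring 1.01 Å, and C9-H9 measuring 1.93 Å. The forecast of 1.30 Å for O2-H9 came out 0.29 Å too long.

A word on conventions for the energy: barriers are counted from the minimum at the reactant end of the path; unless something else is named they are given in electronic energy, in the gas phase, at M06-2X/def2-TZVP//B3LYP-D3(BJ)/def2-SVP. In the calculation, with the saddle point and the minima on both sides kept as optimised at B3LYP-D3(BJ)/def2-SVP, the barrier in electronic energy above the minimum at the reactant end of the path in the gas phase comes to 60.9 kcal/mol at B3LYP-D3(BJ)/def2-SVP, 63.7 kcal/mol at ωB97M-V/def2-TZVP and 65.5 kcal/mol at M06-2X/def2-TZVP. As to the height of the climb, the blind forecast of 52.0 kcal/mol for the barrier in electronic energy above the minimum at the reactant end of the path at M06-2X/def2-TZVP//B3LYP-D3(BJ)/def2-SVP in the gas phase came out 13.5 kcal/mol too low.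

What remains is how far the bonds have come, and here the bond orders are of Wiberg's kind, in the IAO basis and the charges are IAO charges, at B3LYP-D3(BJ)/def2-SVP. For the ring-closing bond, C1-C9 has made 16% of its change in bond order at the transition state. For the two bonds to hydrogen, O2-H9 has made 78% of its change in bond order, and C9-H9 has made 84% of its change in bond order. Across all of them, the three forming and breaking bonds have made 59% of their change in bond order on average. Regarding the place of the saddle point on the path, the blind forecast that the transition state would be central holds: the transition state is central.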